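Note to self, start from the drawing: `C[CH2:4][S:9][S@:6](c1ccccc1Cl)=[O:7]>>C[CH:4]=[S:9].Clc1ccccc1[S:6][OH:7]`. The reactant `C[CH2:4][S:9][S@@:6](=[O:7])c1ccccc1Cl` has a sulfur-sulfur link, S9-S6, joining its two halves. S6 bears O7, drawn as a double bond, and an aryl ring with chlorine on the carbon ortho to S6; S6 is also a stereocentre as drawn. S9 has only S6 and C4 as neighbours. C4 is a methylene carbon carrying a methyl group, and H4 is one of its two hydrogens. As drawn, from left to right, this step is a syn elimination of a thiosulfinate over five centres, giving a thiocarbonyl compound and a sulfenic acid. Two bonds break: H4-C4 and S9-S6. One new bond forms, H4-O7. At the saddle point the reacting atoms form a ring of five atoms. C4-S9 rises to a double bond in `C[CH:4]=[S:9]`, where C4 now bears the methyl group and one hydrogen. S6-O7 drops to a single bond in `[OH:7][S:6]c1ccccc1Cl`, where S6 now has two neighbours, the aryl ring and O7. In this class one molecule passes through the saddle point; its barriers here are measured from the reactant at its lowest located minimum, at B3LYP-D3(BJ)/def2-SVP, gas phase, on that level's own geometries and harmonic frequencies. At absolute zero the vibrations still hold energy, the zero-point energy; its change up to the saddle point corrects the electronic barrier. This step's barrier: 17.4 kcal/mol in electronic energy, 13.6 kcal/mol with zero-point energy; the correction is -3.8 kcal/mol. Four in five corrections among 96 counted steps of this class fall between -3.9 kcal/mol and -3.3 kcal/mol; the median is -3.5 kcal/mol; the step told here lies inside that range. The rule to carry over: electronic barrier less 3.5 kcal/mol gives the barrier with zero-point energy, within 0.4 kcal/mol for at least four in five counted steps. Applied here the rule yields 13.9 kcal/mol, the calculation 13.6 kcal/mol; that leaves 0.3 kcal/mol, which is inside the margin. A basis as small as def2-SVP describes oxidised sulfur poorly. With the geometries unchanged, a better level, ωB97M-V/def2-TZVP, gives this step an electronic barrier of 28.2 kcal/mol.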